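`COC(=O)[CH:2]=[N+:5]=[N-:4].COC(OC)[C:3]#[C:7]C`

Two bonds have to be made, C2-C7 and N4-C3, in the step `COC(=O)[CH:2]=[N+:5]=[N-:4].COC(OC)[C:3]#[C:7]C>>COC(=O)[C@@H:2]1[N:5]=[N:4][C:3](C(OC)OC)=[C:7]1C`. C2-N5 drops to a single bond, and C7-C3, a triple bond in `CC#CC(OC)OC`, is a double bond in `COC(=O)[C@@H]1N=NC(C(OC)OC)=C1C`.

The step drawn here, read from left to right, is a 1,3-dipolar cycloaddition of a diazo compound to an alkyne.

What does each partner bring to the new bonds? In `COC(=O)[CH:2]=[N+:5]=[N-:4]` the carbon C2 carries a hydrogen and the ester group, N5 carries the formal positive charge and N4 the formal negative charge. In `C[C:7]#[C:3]C(OC)OC` the two carbons of the triple bond differ: C3 carries the dimethoxymethyl group and C7 a methyl group. C2 is joined to C7 in the drawn product and N4 to C3, so C2, N5, N4, C3 and C7 make a five-membered ring. N5 and N4 are drawn joined by a double bond on both sides of the arrow, and the ring of `COC(=O)[C@@H]1N=NC(C(OC)OC)=C1C` is drawn free of formal charges.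

The drawing settles the connections and stops there. The energy of this change and the place of its transition state on the path have to come from the calculation. Energies are given in electronic energy at B3LYP-D3(BJ)/def2-SVP in the gas phase and a barrier is counted from the complex of the two partners, unless something else is named. Charges are IAO charges and bond orders are Wiberg bond orders in the IAO basis.

The atoms to watch are C2 and C7, and N4 and C3, the pairs of the two new bonds. Once 1% of the stretch of the path in which the bonds change lies behind, the electronic energy at B3LYP-D3(BJ)/def2-SVP in the gas phase has come to 17.0 kcal/mol above the complex of the two partners; C2-C7 measures 2.65 Å (bond order 0.05), N4-C3 measures 2.52 Å (0.06).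

Where does the transition state lie? The transition state is reached at 34% of the stretch of the path in which the bonds change.

How high does it stand? In the calculation the climb comes out as a barrier of 25.7 kcal/mol at B3LYP-D3(BJ)/def2-SVP in the gas phase, in electronic energy, above the complex of the two partners. Beside it stands a barrier of 26.8 kcal/mol at ωB97M-V/def2-TZVP//B3LYP-D3(BJ)/def2-SVP in the gas phase, in electronic energy, above the complex of the two partners.

How far have the two forming bonds come at that transition state? Early or late is judged here by the bond orders: on average the two forming bonds have come 29% of their way at the transition state (early under 40%, late over 60%), which makes it early; the place on the way, in per cent of the stretch, is a second measure. The path has a single stage.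

What do C2-C7 and N4-C3 look like beyond the transition state? Once 75% of the stretch of the path in which the bonds change lies behind, the electronic energy at B3LYP-D3(BJ)/def2-SVP in the gas phase has come to 0.9 kcal/mol below the complex of the two partners; C2-C7 measures 1.76 Å (bond order 0.83), N4-C3 measures 1.78 Å (0.81).

The path goes on beyond the point at 75% of that stretch: the energy there is still 34.4 kcal/mol above the minimum at the product end of the path. The calculation gives the whole step a reaction energy of -35.3 kcal/mol at B3LYP-D3(BJ)/def2-SVP in the gas phase, in electronic energy, between the minima at the two ends of the path.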